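The forecaster thought at once of the oxygen atom on the alkene. To weigh that thought, the structures have to be on the table: `COC(=O)C[N+:5](=[CH2:7])[O-:9].C/[CH:2]=[CH:4]\OC(F)(F)F>>COC(=O)C[N:5]1[CH2:7][C@@H:2](C)[C@@H:4](OC(F)(F)F)[O:9]1`. As drawn, from left to right, this step is a 1,3-dipolar cycloaddition of a nitrone to an alkene. Partner A is `[CH2:7]=[N+:5]([O-:9])CC(=O)OC`, which bears N5, C7 and O9, and partner B is `C/[CH:2]=[CH:4]\OC(F)(F)F`, which bears C2 and C4.

What can be read off without any calculation? In partner B, C2 carries the methyl group and C4 carries the trifluoromethoxy group, with the C2-C4 double bond between them. In partner A, C7 is a methylene end doubly bonded to the positively charged N5. N5 also carries the negatively charged O9 and the chain that ends in the ester group. Two bonds form, C7-C2 and O9-C4, while C7-N5 and C2-C4 each drop to a single bond. The drawn product is a ring of five atoms: N5, C7, C2, C4 and O9.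

The forecaster reasoned that the oxygen on C4 should raise the electron density at C2. It reasoned that C2 would then be the nucleophilic end of the alkene and would seek the electrophilic carbon C7. The forecaster thought that the trifluoromethyl group should damp the donor power of that oxygen. It concluded that the alkene would be less nucleophilic than a simple vinyl ether, and that the barrier should sit somewhat above the one a plain enol ether would give. The forecaster reasoned that the electronic push from C2 toward C7 should bring the carbon-carbon bond on faster, and that the carbon-oxygen bond should lag. It expected both distances to stay short of finished bonds yet inside van der Waals contact. The forecaster concluded that the transition state would be central.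

Now for the questions that the structures alone leave open. Does the path need an intermediate, or does one saddle point carry the step? The path runs in one stage. The saddle point has a single imaginary frequency of 424i cm-1. How is that motion shared out over the two new bonds? Of the stretching of the two forming bonds in the imaginary mode, C7-C2 makes up 64%.

Before any height can mean something, its terms have to be fixed: the level is ωB97M-V/def2-TZVP//B3LYP-D3(BJ)/def2-SVP in the gas phase, the energies are given in electronic energy and a barrier is counted from the separated molecules, unless something else is named. This step's numbers are for its endo transition state. How much energy lies between the two sides of the reaction? The step carries a reaction energy that comes to -43.5 kcal/mol in electronic energy between the separate, relaxed molecules of the two sides at ωB97M-V/def2-TZVP//B3LYP-D3(BJ)/def2-SVP in the gas phase. The next question is the climb to the saddle point. One answer is a 6.3 kcal/mol barrier in electronic energy above the separated molecules at B3LYP-D3(BJ)/def2-SVP in the gas phase. The answer to weigh is a 13.2 kcal/mol barrier in electronic energy above the separated molecules at ωB97M-V/def2-TZVP//B3LYP-D3(BJ)/def2-SVP in the gas phase. The blind forecast of 15.5 kcal/mol for the barrier in electronic energy above the separated molecules at ωB97M-V/def2-TZVP//B3LYP-D3(BJ)/def2-SVP in the gas phase was 2.3 kcal/mol too high.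

What does the climb consist of? Two kinds of term can be named: the price of deforming each partner, and the contact between the deformed pair. On the price, the electronic distortion energy of partner A at B3LYP-D3(BJ)/def2-SVP in the gas phase, 14.8 kcal/mol, is larger than that of partner B, 10.8 kcal/mol. On the contact, the calculation reports an electronic interaction energy of -19.2 kcal/mol between the two distorted partners at the transition state at B3LYP-D3(BJ)/def2-SVP in the gas phase. Which pair of frontier orbitals lies closer in energy? The gap from the HOMO of partner B to the LUMO of partner A at B3LYP-D3(BJ)/def2-SVP, 6.1 eV, is smaller than the gap from the HOMO of partner A to the LUMO of partner B at B3LYP-D3(BJ)/def2-SVP, 6.4 eV.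

Now the geometry of the saddle point. What has to be known is the length of each new bond there, one at a time. The optimised structure has C7-C2 at 2.18 Å at the transition state. The forecast of 2.15 Å for C7-C2 was 0.03 Å too short, which counts as a hit. The other new bond is the carbon-oxygen one. The computed structure places O9-C4 at 2.15 Å. The forecast of 2.30 Å for O9-C4 was 0.15 Å too long, which counts as a hit. For comparison, the ring at the close of the path has C7-C2 at 1.53 Å at the product end of the path and O9-C4 at 1.38 Å.

Are lengths enough to say how far the atoms have travelled? A second measure helps, and for it by bond order is meant the Wiberg bond order in the IAO basis, by charge the IAO charge, at B3LYP-D3(BJ)/def2-SVP. The bond order of C7-C2 at the transition state, 0.39, is larger than that of O9-C4, 0.32. And the bonds that the partners bring with them? The calculation has a bond order of 1.38 for C7-N5 at the transition state, a bond order of 1.49 for C2-C4 and a bond order of 1.20 for N5-O9. Counted over the whole way from start to finish, where do the new bonds stand? C7-C2 stands at 39% of its change in bond order, and O9-C4 stands at 30% of its change in bond order. Where does that leave the saddle point on the path? The two forming bonds have made 35% of their change in bond order on average. The blind forecast that the transition state would be central does not hold: the saddle point is early.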